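`CC[S@@:8](=O)CC#N.Clc1ccc([C:4](=[O:9])[O:6][OH:2])cc1`

Start with S8-O2 and H2-O9, the bonds to be made, and with O2-H2 and O2-O6, the bonds to be broken, in this reaction as drawn: `CC[S@@:8](=O)CC#N.Clc1ccc([C:4](=[O:9])[O:6][OH:2])cc1>>CC[S@@:8](=O)(CC#N)=[O:2].Clc1ccc([C:4]([OH:9])=[O:6])cc1`. As drawn, from left to right, this step is an oxidation of a sulfoxide to a sulfone by a peracid. The barrier is computed for the neutral sulfoxide and the neutral peracid in the gas phase, so it gives no rate, and this step alone does not show how a sulfoxide compares with its sulfide.

What is each molecule? On the left you have the sulfoxide `CC[S@@:8](=O)CC#N`. Its reacting atom is S8, which carries an ethyl group, a methylene group bearing the cyano group, and one doubly bonded oxygen. That makes three groups on sulfur, and O2 is not among them. And the partner? It is the peracid `[O:9]=[C:4]([O:6][OH:2])c1ccc(Cl)cc1`. Follow its chain of atoms: a para-chlorophenyl ring bears C4, C4 is doubly bonded to O9 and singly bonded to O6, O6 is bonded to O2, and O2 bears H2.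

Which oxygen does S8 take? You can read that from the labels: S8-O2 forms and O2-O6 breaks, and the oxygen passes from the peracid to the sulfur. What becomes of H2? O2-H2 breaks and H2-O9 forms. And at C4? The two oxygens there trade roles: O6-C4 rises to a double bond and C4-O9 drops to a single bond.

What is new in the products? In the sulfone `CC[S:8](=O)(=[O:2])CC#N`, S8 bears a second doubly bonded oxygen, O2. In the carboxylic acid `[O:6]=[C:4]([OH:9])c1ccc(Cl)cc1`, C4 bears a doubly bonded O6, and O9 bears the former H2.

The two barriers told here count from the separated molecules; in this class two molecules meet at the saddle point; all at B3LYP-D3(BJ)/def2-SVP, geometries and harmonic frequencies too, as ideal gases at 298.15 K and 1 atm each. To reach a free energy of activation the electronic barrier is corrected for zero-point energy, for thermal enthalpy and, through minus the temperature times its change, for entropy. In electronic energy the barrier is 7.5 kcal/mol, in free energy 19.1 kcal/mol: this step's correction comes to +11.6 kcal/mol. By itself the entropy term is +11.6 kcal/mol: two molecules that moved freely are one unit at the saddle point, and that motion is now vibration. Among 53 steps of this class the correction runs from +10.4 kcal/mol to +11.7 kcal/mol in four cases of five, with +11.0 kcal/mol as its median; the step told here lies inside that range. For a further step of the class: its electronic barrier plus 11.0 kcal/mol, margin 0.7 kcal/mol: enough in at least four of five counted steps. The rule's answer for this step is 18.5 kcal/mol, the calculated barrier 19.1 kcal/mol; they part by 0.6 kcal/mol: inside the margin.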